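Which bonds change when this sulfide with a tert-butyl group rearranges, and how high is its barrier?

Let us read the drawing together. Begin with the groups on the left side of `CC(C)(C)[C:7]([S:4][CH2:3][CH:2]=[CH2:9])=[CH2:1]>>CC(C)(C)[C:7](=[S:4])[CH2:1][CH2:9][CH:2]=[CH2:3]`. C7 carries the tert-butyl group, and it is joined by a double bond to C1, a methylene end, and by a single bond to S4. S4 is a sulfide sulfur with two carbon neighbours, C7 and C3. C3 is a methylene carbon joined to C2, a carbon with one hydrogen, and C2 is joined by a double bond to C9, a second methylene end. The tert-butyl group is the one substituent on this chain; C1, C3, C2 and C9 carry hydrogens alone.

Now walk along the chain atom by atom: C1, C7, S4, C3, C2, C9. That makes six atoms in a row, with a double bond at each end and the single bond S4-C3 in the middle. The two methylene ends, C1 and C9, are the atoms to watch. On the right side of the reaction they are bonded to each other: C1-C9 forms as a new bond, and S4-C3 breaks. The double bonds move as well. C7-S4 rises to a double bond, and C3-C2 rises to a double bond. C1-C7 drops to a single bond, and C2-C9 drops to a single bond. Read the product `[CH2:3]=[CH:2][CH2:9][CH2:1][C:7](=[S:4])C(C)(C)C` from the sulfur: S4 is bonded to C7 alone, C7 keeps the tert-butyl group and bonds to C1, and the chain runs on through C9 and C2 to C3, a new methylene end. One bond forms and one breaks. At the transition state the reacting atoms form a ring of six atoms, a boat, made up of the six atoms of that chain. Your second question is how high that saddle point stands.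

Energies are electronic, at B3LYP-D3(BJ)/def2-SVP; the barrier is counted from the minimum at the reactant end of the path; each number in a solvent rests on single points at the gas-phase geometries and is set against the gas phase; 0.5 kcal/mol or less counts as about the same. The calculation finds for this step a barrier of 23.3 kcal/mol in the gas phase. Acetonitrile lowers the barrier by 0.5 kcal/mol in the conductor-like model and lowers it by 0.7 kcal/mol in SMD: the first counts as about the same as in the gas phase. At the saddle point the tert-butyl group stands on C7, outside the ring of the reacting atoms. Toluene lowers the barrier by 0.2 kcal/mol in the conductor-like model and lowers it by 0.6 kcal/mol in SMD: the first counts as about the same as in the gas phase. In the conductor-like model the barrier comes out about the same in acetonitrile and in toluene: 0.3 kcal/mol apart. Charges are IAO charges. The labelled atoms are C1, C7, S4, C3, C2 and C9 as drawn: C1-C9 forms, S4-C3 breaks, C7-S4 and C3-C2 rise to double bonds, and C1-C7 and C2-C9 drop to single bonds. Signs aside, the labelled atoms bear 0.19 e less charge at the transition state than at the reactant end of the path. Of every 100 steps computed alike whose labelled atoms bear over 0.10 e less charge, signs aside, at the transition state, acetonitrile in the conductor-like model lowers the barrier in 31, leaves it about the same in 35 and raises it in 34: this step is one of the 35 with about the same barrier; in SMD acetonitrile lowers this step's barrier. This step's gas-phase barrier is better taken from ωB97M-V/def2-TZVP, which on the same geometries gives 31.6 kcal/mol.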